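Look at the two structures with me, and start where the forecaster started. The forecaster thought of a ring closure in which both ends of the diazo unit close onto the two alkene carbons in a single event. Before we follow that thought, you need names: partner A is `CC(=O)[CH:9]=[N+:7]=[N-:1]`, which bears N1, N7 and C9, and partner B is `[CH2:8]=[C:6](C)S(C)(=O)=O`, which bears C6 and C8. As drawn, C9 carries the acetyl group, C6 carries a methyl group and the methylsulfonyl group, and C8 is a plain methylene end. Two new bonds are needed, C9-C6 forms and N1-C8 forms, and the drawn product is a ring of five atoms: `CC(=O)[C@H]1N=NC[C@@]1(C)S(C)(=O)=O`.

How did the forecaster get from there to a barrier? The forecaster reasoned that the acetyl group would pull electron density out of the diazo unit and leave it a weaker nucleophile. It reasoned that the carbon end of the diazo unit would sooner go to the open methylene end, whereas this path sends it to the substituted carbon. The forecaster argued that building a quaternary centre there should cost energy, and that the s-trans arrangement of the acetyl group should cost some as well. From all this it expected a barrier above that of a simpler pair of this kind.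

What about the two forming distances? The forecaster expected the contact at the fully substituted carbon to stay the longer one, and it expected the bond to the methylene end to be somewhat further on. Both distances should sit in the usual range for ring closures of this kind, in the forecaster's view. And the look of the transition state? The forecaster judged that long forming bonds and a moderate release of energy should place it midway, and its guess was central.

Now to the calculation, geometry first. The reacting atoms form a ring of five atoms at the saddle point, and the optimised structure there has C9-C6 at 2.23 Å at the transition state. On that carbon-carbon contact, the forecast of 2.35 Å for C9-C6 is 0.12 Å longer than the calculated value and counts as a hit. The other new bond appears as N1-C8 at 2.08 Å. The forecast of 2.25 Å for N1-C8 is 0.17 Å longer than the calculated value.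

How far have the bonds come? A word on the terms before you read any such figure: charges are IAO charges and bond orders are Wiberg bond orders in the IAO basis, at B3LYP-D3(BJ)/def2-SVP. In the calculation, C9-C6 has covered 39% of the way to its product bond order at the transition state, and N1-C8 has covered 42% of the way to its product bond order. Over the pair, the two forming bonds have made 40% of their change in bond order on average. As to where that places the saddle point, the blind forecast that the transition state would be central holds: this is a central transition state.

That leaves the height of the climb, and you need the convention before you meet an energy: energies are given in electronic energy with zero-point energy at ωB97M-V/def2-TZVP//B3LYP-D3(BJ)/def2-SVP in the gas phase, unless something else is named, and a barrier is counted from the separated molecules. What do the two molecules pay to reach the saddle-point shape? Here the electronic distortion energy of partner A at B3LYP-D3(BJ)/def2-SVP in the gas phase, 26.2 kcal/mol, is larger than that of partner B, 12.7 kcal/mol. Against that cost stands an electronic interaction energy of -27.8 kcal/mol between the two distorted partners at the transition state at B3LYP-D3(BJ)/def2-SVP in the gas phase. How does the choice of method bear on the result? With fixed geometries, keeping the structures of the saddle point and of the minima on both sides as B3LYP-D3(BJ)/def2-SVP gave them, the barrier in electronic energy with zero-point energy above the separated molecules in the gas phase is 12.6 kcal/mol at B3LYP-D3(BJ)/def2-SVP, 19.6 kcal/mol at B3LYP-D3(BJ)/def2-TZVP, 12.0 kcal/mol at PBE0-D3(BJ)/def2-SVP, 20.1 kcal/mol at ωB97X-D/6-311+G(d,p) and 19.6 kcal/mol at ωB97M-V/def2-TZVP. The value to set beside the estimate is a barrier in electronic energy with zero-point energy above the separated molecules at ωB97M-V/def2-TZVP//B3LYP-D3(BJ)/def2-SVP in the gas phase that comes to 19.6 kcal/mol. For this last item, the blind forecast of 22.0 kcal/mol for the barrier in electronic energy with zero-point energy above the separated molecules at ωB97M-V/def2-TZVP//B3LYP-D3(BJ)/def2-SVP in the gas phase lies 2.4 kcal/mol over the calculated value.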